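Start with what you can read straight off the drawing. On one side you have the dipole `COC(=O)C[N+:8](=[CH2:7])[O-:3]`. Its C7 is a bare methylene end, double-bonded to N8. N8 carries the formal positive charge and a chain that ends in an ester group, and O3 carries the formal negative charge. On the other side you have the alkene `CS(=O)(=O)/[CH:1]=[CH:5]/C`. Its C1 bears the methylsulfonyl group, its C5 bears a methyl group, and these two groups stand trans across the double bond between C1 and C5.

Which atoms can pair up? C7 and O3 are the two ends of the dipole, C1 and C5 the two ends of the alkene, so there are two ways to close a ring. One way puts the methylsulfonyl-bearing carbon at oxygen: `COC(=O)C[N+:8](=[CH2:7])[O-:3].CS(=O)(=O)/[CH:1]=[CH:5]/C>>COC(=O)C[N:8]1[CH2:7][C@H:5](C)[C@@H:1](S(C)(=O)=O)[O:3]1`. Here C7-C5 and O3-C1 form. The other way puts that carbon at carbon: `COC(=O)C[N+:8](=[CH2:7])[O-:3].CS(=O)(=O)/[CH:1]=[CH:5]/C>>COC(=O)C[N:8]1[CH2:7][C@H:1](S(C)(=O)=O)[C@@H:5](C)[O:3]1`. Here C7-C1 and O3-C5 form. In both, C7-N8 drops to a single bond, and C1-C5 drops to a single bond. Each way of pairing goes by two names, endo and exo, with the methylsulfonyl group as the reference. That makes four paths, and at each of the four transition states the reacting atoms form a ring of five atoms.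

What would you guess from these structures alone? The forecaster reasoned that the sulfonyl group would make the alkene strongly electron-poor. It reasoned that the accepting orbital would be polarized toward C5 and that the donating density of the dipole would sit on oxygen. The forecaster expected that O3 would bond to C5 and C7 to C1. It thought that the reversed orientation would fight the polarization of both molecules, so both paths at oxygen should lie above both paths at carbon. For endo against exo the forecaster judged that the endo form would suffer from the nearness of the methylsulfonyl group to the chain on nitrogen, so exo should come below endo in each pair. The forecaster expected that the barriers would climb from exo at carbon through endo at carbon and exo at oxygen to endo at oxygen.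

The level is ωB97M-V/def2-TZVP//B3LYP-D3(BJ)/def2-SVP in the gas phase, the energies are given in electronic energy and a barrier is counted from the separated molecules, unless something else is named. Now the four barriers. The blind forecast that the barriers would rise in the order the exo methylsulfonyl-bearing carbon at carbon path, the endo methylsulfonyl-bearing carbon at carbon path, the exo methylsulfonyl-bearing carbon at oxygen path and the endo methylsulfonyl-bearing carbon at oxygen path does not hold: in rising order of the barrier in electronic energy above the separated molecules at ωB97M-V/def2-TZVP//B3LYP-D3(BJ)/def2-SVP in the gas phase: the endo methylsulfonyl-bearing carbon at carbon path, 1.1 kcal/mol; the exo methylsulfonyl-bearing carbon at carbon path, 6.2 kcal/mol, and the endo methylsulfonyl-bearing carbon at oxygen path, 6.4 kcal/mol, about the same; the exo methylsulfonyl-bearing carbon at oxygen path, 9.0 kcal/mol. The series covers a range of 7.9 kcal/mol between the lowest and the highest value of the barrier in electronic energy above the separated molecules at ωB97M-V/def2-TZVP//B3LYP-D3(BJ)/def2-SVP in the gas phase in the series.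

What do the four saddle points look like? By bond order is meant the Wiberg bond order in the IAO basis, by charge the IAO charge, at B3LYP-D3(BJ)/def2-SVP. The endo path at carbon comes with 2.22 Å for C7-C1 and 1.99 Å for O3-C5 at the transition state of the endo methylsulfonyl-bearing carbon at carbon path, and the transition state of the endo methylsulfonyl-bearing carbon at carbon path is early. Its exo counterpart shows 2.24 Å for C7-C1 and 1.97 Å for O3-C5 at the transition state of the exo methylsulfonyl-bearing carbon at carbon path, and the transition state of the exo methylsulfonyl-bearing carbon at carbon path is central. Turn to the paths at oxygen: the endo one has 2.07 Å for C7-C5 and 2.15 Å for O3-C1 at the transition state of the endo methylsulfonyl-bearing carbon at oxygen path, and the transition state of the endo methylsulfonyl-bearing carbon at oxygen path is central. The exo one has 2.03 Å for C7-C5 and 2.18 Å for O3-C1 at the transition state of the exo methylsulfonyl-bearing carbon at oxygen path, and the transition state of the exo methylsulfonyl-bearing carbon at oxygen path is central.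

What does the comparison at carbon come to? The endo methylsulfonyl-bearing carbon at carbon path is favoured over the exo methylsulfonyl-bearing carbon at carbon path, of the paths computed. In numbers, the barrier in electronic energy above the separated molecules at ωB97M-V/def2-TZVP//B3LYP-D3(BJ)/def2-SVP in the gas phase of the exo methylsulfonyl-bearing carbon at carbon path lies 5.1 kcal/mol above that of the endo methylsulfonyl-bearing carbon at carbon path. Across the two orientations, with endo on both sides, the barrier in electronic energy above the separated molecules at ωB97M-V/def2-TZVP//B3LYP-D3(BJ)/def2-SVP in the gas phase of the endo methylsulfonyl-bearing carbon at oxygen path lies 5.3 kcal/mol above that of the endo methylsulfonyl-bearing carbon at carbon path.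

Where do the alkene carbons differ at these saddle points? Read the charges path by path. The endo path at carbon has C1 with a charge of -0.46 e at the transition state of the endo methylsulfonyl-bearing carbon at carbon path and C5 with a charge of -0.03 e. The exo path at carbon has C1 with a charge of -0.47 e at the transition state of the exo methylsulfonyl-bearing carbon at carbon path and C5 with a charge of -0.02 e. The endo path at oxygen has C1 with a charge of -0.33 e at the transition state of the endo methylsulfonyl-bearing carbon at oxygen path and C5 with a charge of -0.13 e. The exo path at oxygen has C1 with a charge of -0.33 e at the transition state of the exo methylsulfonyl-bearing carbon at oxygen path and C5 with a charge of -0.13 e.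

What about the products? In rising order of the reaction energy in electronic energy between the separate, relaxed molecules of the two sides at ωB97M-V/def2-TZVP//B3LYP-D3(BJ)/def2-SVP in the gas phase: the endo methylsulfonyl-bearing carbon at carbon path, -42.2 kcal/mol, and the exo methylsulfonyl-bearing carbon at carbon path, -42.2 kcal/mol, about the same; the endo methylsulfonyl-bearing carbon at oxygen path, -38.7 kcal/mol, and the exo methylsulfonyl-bearing carbon at oxygen path, -38.7 kcal/mol, about the same. Does the reaction energy go along with the barrier here? Among the four paths, in every pair that differs in both, the lower barrier in electronic energy above the separated molecules at ωB97M-V/def2-TZVP//B3LYP-D3(BJ)/def2-SVP in the gas phase goes with the lower reaction energy between the separate, relaxed molecules of the two sides; in two further pairs the barrier differs though the reaction energy does not.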